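Bonds to make and break in `C[B:2](C)[CH2:8]/[CH:1]=[CH:3]\c1ccncc1>>C[B:2](C)[C@@H:3](c1ccncc1)[CH:1]=[CH2:8]`: B2-C3 has to form and B2-C8 has to break. The step drawn here, read from left to right, is a 1,3-borotropic shift of an allylboron compound.

Start with the reactant. Boron B2 is three-coordinate as drawn: it carries two methyl groups and the methylene carbon C8. C8 is joined to C1, and C1 is double-bonded to C3, so C8, C1 and C3 make up the allyl unit, with boron on the C8 end. C3 is the other end of that unit. It carries one hydrogen and a pyridine ring, attached through the ring carbon opposite the ring nitrogen. The double bond between C1 and C3 is drawn cis, with C8 and the pyridine ring on the same side of it. The molecule is neutral, with no formal charge on any atom.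

Now the bookkeeping for the carbon chain. C8-C1 rises to a double bond and C1-C3 drops to a single bond. With the two bonds at boron, that makes four changes, and they touch B2, C8, C1 and C3 alone. The two methyl groups stay on B2, the pyridine ring stays on C3, and every hydrogen keeps its carbon.

What is new in the product: C3 bears B2, the pyridine ring, C1 and one hydrogen, four different groups, so it is a stereocentre, drawn as one enantiomer. C8 is a terminal methylene, double-bonded to C1, and together they form a vinyl group on C3.

Gas phase, electronic energies, barriers from the reactant at its lowest located minimum; the geometries come from B3LYP-D3(BJ)/def2-SVP. -2.0 kcal/mol: by so much this step's barrier moves from B3LYP/def2-SVP, 18.6 kcal/mol, to B3LYP-D3(BJ)/def2-SVP, 16.6 kcal/mol. In its class, 87 steps computed alike, the same change comes to -2.5 kcal/mol in the median and to between -3.1 kcal/mol and -1.6 kcal/mol in eight of ten: this step lies inside that span. For a next step of this class computed alike: add the class's median to the barrier at B3LYP/def2-SVP and allow for 0.9 kcal/mol: in eight of ten or more of these steps the sum lay that near the barrier at B3LYP-D3(BJ)/def2-SVP. For this step too the sum came within the allowance: 16.1 kcal/mol, 0.5 kcal/mol from its barrier at B3LYP-D3(BJ)/def2-SVP; with nothing added the two barriers lie 2.0 kcal/mol apart; this step is one of the 87 steps counted.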